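`CC[C:3]1=[CH:8][CH2:6][N:2]=[N:7][C@H:4]1c1ccccc1`

A: The one position that varies is C3, and four groups are tried there: ethyl, chloro, methoxymethyl and fluoro. I propose we start from the ethyl case, `CC[C:3]1=[CH:8][CH2:6][N:2]=[N:7][C@H:4]1c1ccccc1>>CC/[C:3]([CH:8]=[CH2:6])=[CH:4]\c1ccccc1.[N:2]#[N:7]`.

B: What do all four have in common?

A: Each reactant is a six-membered ring with two adjacent nitrogens, as in `CC[C:3]1=[CH:8][CH2:6][N:2]=[N:7][C@H:4]1c1ccccc1`. Going round the ring we meet C3, C8, C6, N2, N7 and C4, and a phenyl group stands on C4.

B: Which bonds change?

A: C6-N2 breaks and C4-N7 breaks. The ring opens, and N2 and N7 leave as `N#N`. In the open chain, C6-C8 rises to a double bond, C3-C4 rises to a double bond, and C8-C3 drops to a single bond. The same bonds change in all four members.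

B: Where does the varied group sit relative to all that?

A: On C3, which is joined to C8 by the double bond of the reactant and to C4 by a single bond. Its neighbour C4 holds N7 and the phenyl group. C6 lies two bonds from C3, through C8.

B: Do the members sort into groups as drawn?

A: Into two pairs, by the atom bound to C3. It is carbon in the ethyl member and in the methoxymethyl member, `COCC1=CCN=N[C@H]1c1ccccc1`. It is a halogen in the chloro member, `ClC1=CCN=N[C@@H]1c1ccccc1`, and in the fluoro member, `FC1=CCN=N[C@H]1c1ccccc1`.

B: Then the open questions. How high is the barrier in each case, and what else changes from member to member?

A: For the energies, the level is ωB97M-V/def2-TZVP//B3LYP-D3(BJ)/def2-SVP in the gas phase and the energies are given in electronic energy, unless something else is named; a barrier is counted from the reactant at its lowest located minimum. Take one member from each pair: the barrier in electronic energy above the reactant at its lowest located minimum at ωB97M-V/def2-TZVP//B3LYP-D3(BJ)/def2-SVP in the gas phase for the chloro member, 10.7 kcal/mol, is lower than that for the ethyl member, 12.1 kcal/mol.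

B: And the two that remain, again one from each pair?

A: There the barrier in electronic energy above the reactant at its lowest located minimum at ωB97M-V/def2-TZVP//B3LYP-D3(BJ)/def2-SVP in the gas phase for the methoxymethyl member, 11.6 kcal/mol, and that for the fluoro member, 10.7 kcal/mol, are about the same. The calculation finds a range of 1.4 kcal/mol between the lowest and the highest value of the barrier in electronic energy above the reactant at its lowest located minimum at ωB97M-V/def2-TZVP//B3LYP-D3(BJ)/def2-SVP in the gas phase in the series.

B: Now the reaction energy. How does it run from member to member?

A: For the loss of nitrogen from these rings, in rising order of the reaction energy in electronic energy between the separate, relaxed molecules of the two sides at ωB97M-V/def2-TZVP//B3LYP-D3(BJ)/def2-SVP in the gas phase: the fluoro member, -42.0 kcal/mol; the chloro member, -39.5 kcal/mol; the ethyl member, -36.5 kcal/mol, and the methoxymethyl member, -36.4 kcal/mol, about the same.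

B: Next the saddle point. What kind of structure is it in these four?

A: For what comes now, charges are IAO charges and bond orders are Wiberg bond orders in the IAO basis, at B3LYP-D3(BJ)/def2-SVP. The transition state is early in all four members.

B: How far have the breaking bonds come, as a number?

A: In the pair with carbon on C3, on average the two breaking bonds stand at 37% of their change in bond order at the transition state of the ethyl member, and on average the two breaking bonds stand at 35% of their change in bond order at the transition state of the methoxymethyl member. In the halogen pair, on average the two breaking bonds stand at 35% of their change in bond order at the transition state of the chloro member, and on average the two breaking bonds stand at 33% of their change in bond order at the transition state of the fluoro member.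

B: How evenly do the bonds change?

A: In rising order of the synchronicity at the transition state: the fluoro member, 0.72; the chloro member, 0.80, and the methoxymethyl member, 0.81, about the same; the ethyl member, 0.87.

B: One more quantity: the charge on C4, the neighbour of the varied position. How does that run?

A: In rising order of the charge on C4 at the transition state: the fluoro member, -0.13 e; the chloro member, -0.10 e, and the ethyl member, -0.09 e, and the methoxymethyl member, -0.08 e, about the same.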